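The forecaster saw the structures, the bonds that change, the level and the medium. It saw no number of the calculation, so everything it said came from the drawings alone.

The step as drawn: `CC(=O)N(C)[c:5]1[n:3][n:8][cH:10][n:4][n:9]1.CO/[CH:7]=[CH:2]/C=O>>CO[C@@H:7]1[C@@H:10]2[N:8]=[N:3][C@@:5](N(C)C(C)=O)([N:9]=[N:4]2)[C@H:2]1C=O`

As drawn, from left to right, this step is a Diels-Alder reaction of an azine with an alkene or allene.

Partner A is `CC(=O)N(C)[c:5]1[n:3][n:8][cH:10][n:4][n:9]1`, which bears N3, N4, C5, N8, N9 and C10, and partner B is `CO/[CH:7]=[CH:2]/C=O`, which bears C2 and C7.

Reading the drawing, partner A is a six-membered ring of four nitrogens and two carbons. C5 carries the nitrogen of the acetylated methylamino group, and C10 carries only hydrogen. In partner B, C7 carries the methoxy group and C2 carries the aldehyde group. The bonds C5-C2 and C10-C7 form, which bridges the ring across C5 and C10. C2-C7 drops to a single bond. N3-N8 and N9-N4 each rise to a double bond, and the four carbon-nitrogen bonds of the ring drop to single bonds.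

The forecaster reasoned that four ring nitrogens should put the empty orbitals of partner A low, and that the methoxy group should raise the filled orbital of the alkene. It reasoned that donation from the alkene into the ring should drive the step. The forecaster expected the two new bonds to form very unequally. C10 should be the more exposed and electrophilic ring carbon, so C10-C7 should be the shorter contact at the transition state. The forecaster expected C5-C2 to stay at a long separation. It reasoned that the amide nitrogen on C5 should blunt the ring, and that the aldehyde should temper the alkene. It expected these two effects to hold the barrier up. The forecaster expected an early transition state because forming two carbon-carbon bonds should release a lot of energy.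

Now the saddle point itself. The optimised structure has C5-C2 at 2.09 Å at the transition state. The forecast of 2.60 Å for C5-C2 came out 0.51 Å too long. On the other new bond, the same structure has C10-C7 at 1.96 Å. The forecast of 2.15 Å for C10-C7 came out 0.19 Å too long. Both finish as C5-C2 at 1.58 Å at the product end of the path and C10-C7 at 1.58 Å.

Next, how far the bonds have come. By bond order is meant the Wiberg bond order in the IAO basis, by charge the IAO charge. The two new bonds appear as C5-C2 with a bond order of 0.41 at the transition state and C10-C7 with a bond order of 0.48. The alkene bond appears as C2-C7 with a bond order of 1.25. The nitrogen pairs of the ring show N9-N4 with a bond order of 1.63 and N3-N8 with a bond order of 1.68. Around the ring I note C5-N9 with a bond order of 1.14, C5-N3 with a bond order of 1.13 and N4-C10 with a bond order of 1.19. C5-C2 has made 46% of its change in bond order, and C10-C7 has made 53% of its change in bond order. The two forming bonds have made 50% of their change in bond order on average. The blind forecast that the transition state would be early does not hold: this is a central transition state. The path runs in one stage.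

For the frontier orbitals, the gap from the HOMO of partner B to the LUMO of partner A at B3LYP-D3(BJ)/def2-SVP, 3.9 eV, is smaller than the gap from the HOMO of partner A to the LUMO of partner B at B3LYP-D3(BJ)/def2-SVP, 5.1 eV.

Now the energies. Unless something else is named, an energy here is an electronic energy at B3LYP-D3(BJ)/def2-SVP in the gas phase and a barrier is counted from the complex of the two partners. Each partner pays to reach its geometry at the saddle point, and the electronic distortion energy of partner B at B3LYP-D3(BJ)/def2-SVP in the gas phase, 16.9 kcal/mol, is smaller than that of partner A, 33.4 kcal/mol. Against that stands an electronic interaction energy of -34.1 kcal/mol between the two distorted partners at the transition state at B3LYP-D3(BJ)/def2-SVP in the gas phase. The whole step comes with a reaction energy that comes to 9.3 kcal/mol in electronic energy between the minima at the two ends of the path at B3LYP-D3(BJ)/def2-SVP in the gas phase.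

Last, the height of the pass. Recomputing on the same geometries brings a barrier that comes to 30.0 kcal/mol in electronic energy above the complex of the two partners at B3LYP-D3(BJ)/def2-TZVP//B3LYP-D3(BJ)/def2-SVP in the gas phase. Next comes a barrier that comes to 23.5 kcal/mol in electronic energy above the complex of the two partners at PBE0-D3(BJ)/def2-TZVP//B3LYP-D3(BJ)/def2-SVP in the gas phase. Then there is a barrier that comes to 27.6 kcal/mol in electronic energy above the complex of the two partners at ωB97M-V/def2-TZVP//B3LYP-D3(BJ)/def2-SVP in the gas phase. The reference value is a barrier that comes to 27.6 kcal/mol in electronic energy above the complex of the two partners at B3LYP-D3(BJ)/def2-SVP in the gas phase. The blind forecast of 16.0 kcal/mol for the barrier in electronic energy above the complex of the two partners at B3LYP-D3(BJ)/def2-SVP in the gas phase came out 11.6 kcal/mol too low. This step's reaction energy is better taken from ωB97M-V/def2-TZVP, which on the same geometries gives +1.4 kcal/mol.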